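How high is the barrier for `FC(F)(F)C(F)(F)[C:9](COC/[CH:8]=[CH:7]/[CH:2]=[CH2:3])=[CH2:5]>>FC(F)(F)C(F)(F)[C@@:9]12COC[C@H:8]1[CH:7]=[CH:2][CH2:3][CH2:5]2`, and does that number depend on the level of theory?

Start with the bonds. C3-C5 and C8-C9 have to be made; these are the two new bonds, and neither exists in the open chain on the left. Three drawn double bonds change as well. C3-C2 drops to a single bond. C7-C8 drops to a single bond. C5-C9 drops to a single bond. C2-C7 rises to a double bond. Every atom stays attached to its old neighbours.

Now read the left side. C9 carries the pentafluoroethyl group and the methylene end C5. A methylene, the oxygen and a second methylene link C9 to C8, and C8 starts the four-carbon run of C8, C7, C2 and C3. In the product, C9, C8, C7, C2, C3 and C5 make a six-membered ring, and C8 and C9 also belong to a five-membered ring that holds the oxygen.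

The step drawn here, read from left to right, is an intramolecular Diels-Alder reaction.

The saddle point and the minima on both sides were optimised at B3LYP-D3(BJ)/def2-SVP. The saddle point found is trans: the two rings meet at a reacting carbon-carbon bond, and the two atoms on its carbons that lie in neither ring are on opposite sides of that bond. How high does this saddle point stand, and what do other levels say on those geometries?

For the whole answer, barriers are counted from the reactant at its lowest located minimum; unless something else is named they are given in electronic energy, in the gas phase, at B3LYP-D3(BJ)/def2-SVP. On that footing the calculation gives a barrier of 21.3 kcal/mol in electronic energy above the reactant at its lowest located minimum at B3LYP-D3(BJ)/def2-SVP in the gas phase.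

Now the other levels, each as a single point on those geometries. The first of them yields a barrier of 22.0 kcal/mol in electronic energy above the reactant at its lowest located minimum at M06-2X/6-31G(d)//B3LYP-D3(BJ)/def2-SVP in the gas phase. Next comes a barrier of 26.8 kcal/mol in electronic energy above the reactant at its lowest located minimum at ωB97M-V/def2-TZVP//B3LYP-D3(BJ)/def2-SVP in the gas phase. The last of the three yields a barrier of 29.2 kcal/mol in electronic energy above the reactant at its lowest located minimum at ωB97X-D/def2-TZVP//B3LYP-D3(BJ)/def2-SVP in the gas phase.

What about the two ends of the path? The step has a reaction energy of -27.2 kcal/mol in electronic energy between the separate, relaxed molecules of the two sides at B3LYP-D3(BJ)/def2-SVP in the gas phase. The same comparison of the two sides yields a reaction energy of -34.9 kcal/mol in electronic energy between the separate, relaxed molecules of the two sides at M06-2X/6-31G(d)//B3LYP-D3(BJ)/def2-SVP in the gas phase. Then comes a reaction energy of -29.5 kcal/mol in electronic energy between the separate, relaxed molecules of the two sides at ωB97M-V/def2-TZVP//B3LYP-D3(BJ)/def2-SVP in the gas phase. The remaining entry is a reaction energy of -27.2 kcal/mol in electronic energy between the separate, relaxed molecules of the two sides at ωB97X-D/def2-TZVP//B3LYP-D3(BJ)/def2-SVP in the gas phase.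

Now set each barrier against the one at the level where the geometries were optimised, keeping the same order of levels. In electronic energy in the gas phase, the change from B3LYP-D3(BJ)/def2-SVP to M06-2X/6-31G(d)//B3LYP-D3(BJ)/def2-SVP moves the barrier, counted from the reactant at its lowest located minimum, by 0.7 kcal/mol, which counts as about the same. Turning to the next level, in electronic energy in the gas phase, the change from B3LYP-D3(BJ)/def2-SVP to ωB97M-V/def2-TZVP//B3LYP-D3(BJ)/def2-SVP raises the barrier, counted from the reactant at its lowest located minimum, by 5.5 kcal/mol. And for the last of the three, in electronic energy in the gas phase, the change from B3LYP-D3(BJ)/def2-SVP to ωB97X-D/def2-TZVP//B3LYP-D3(BJ)/def2-SVP raises the barrier, counted from the reactant at its lowest located minimum, by 7.9 kcal/mol.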